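The forecaster saw the drawn structures of both molecules and of the product, the list of bonds that change, and the method to be used; it saw no energy, no length and no bond order. Before anything else the names need fixing: partner A is `[CH2:1]=[C:7]=[O:3]`, which bears C1, O3, H1 and C7, and partner B is `[H]/[N:2]=[CH:5]\O`, which bears N2 and C5. The drawn reaction is `[H]/[N:2]=[CH:5]\O.[CH2:1]=[C:7]=[O:3]>>O[CH:5]([O:3][C:7]#[CH:1])[NH2:2]`. Read off the structures, N2-H1 forms and C5-O3 forms, while C1-H1 breaks. The carbon-carbon double bond of partner A is drawn as a triple bond in the product, and the carbon-nitrogen double bond of partner B is drawn as a single bond there. The reacting atoms H1, C1, C7, O3, C5 and N2 close a ring of six atoms at the transition state.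

The forecaster reasoned that the hydrogen on the terminal carbon would not be acidic in the starting molecule and would become transferable only as the skeleton reorganises. It reasoned further that the product gives up a strong carbon-oxygen double bond, so that the step should cost energy overall. The forecaster judged the hydroxyl group on C5 to be a spectator, and it thought the nitrogen a reasonable acceptor for the hydrogen. From these points the forecaster expected a high barrier for a transfer of hydrogen joined to the making of a carbon-oxygen single bond. Because the step should run against the energy, the forecaster expected a transition state that looks like the product. The carbon-hydrogen bond should then be clearly stretched, and the new carbon-oxygen contact should stand between a nonbonded distance and a full single bond.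

The geometry comes before the energy. In the starting complex the optimised structure has C1-H1 measuring 1.09 Å at the reactant end of the path. At the saddle point the same bond appears as C1-H1 measuring 1.92 Å at the transition state. On this length, the forecast of 1.40 Å for C1-H1 was 0.52 Å too short. The hydrogen has its new neighbour at hand, with N2-H1 measuring 1.08 Å against N2-H1 measuring 1.02 Å at the product end of the path. The remaining contact of the ring is found as C5-O3 measuring 2.17 Å at the transition state, to be set beside C5-O3 measuring 1.51 Å at the product end of the path. The blind forecast of 1.85 Å for C5-O3 at the transition state was 0.32 Å too short.

How far each bond has come is a question of bond orders, and here the charges are IAO charges and the bond orders are of Wiberg's kind, in the IAO basis, at B3LYP-D3(BJ)/def2-SVP. By this count C1-H1 has made 89% of its change in bond order at the transition state, and N2-H1 has made 82% of its change in bond order. For the carbon-oxygen bond, C5-O3 has made 29% of its change in bond order. As to the sequence, along the path N2-H1 changes before C5-O3, although along the path the bonds change in one stage. Over the whole set, on average the three forming and breaking bonds stand at 66% of their change in bond order at the transition state. Where the saddle point lies on the path is thereby addressed: the blind forecast that the transition state would be late holds: the saddle point is late.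

The height of the saddle point remains, and for it energies are given in electronic energy at ωB97M-V/def2-TZVP//B3LYP-D3(BJ)/def2-SVP in the gas phase, unless something else is named, and a barrier is counted from the complex of the two partners. Between the two end points the calculation finds a reaction energy in electronic energy between the minima at the two ends of the path at ωB97M-V/def2-TZVP//B3LYP-D3(BJ)/def2-SVP in the gas phase that comes to 26.2 kcal/mol. The climb itself comes out as a 40.2 kcal/mol barrier in electronic energy above the complex of the two partners at ωB97M-V/def2-TZVP//B3LYP-D3(BJ)/def2-SVP in the gas phase. Against that figure, the blind forecast of 40.0 kcal/mol for the barrier in electronic energy above the complex of the two partners at ωB97M-V/def2-TZVP//B3LYP-D3(BJ)/def2-SVP in the gas phase was 0.2 kcal/mol too low, which counts as a hit.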